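Start with the groups on and next to the reacting atoms, and keep the drawing in front of you: `CC/[N:3]=[C:8](\c1ccco1)[N:4](C)[C:7](C)=O>>CC[N:3](/[C:8](c1ccco1)=[N:4]/C)[C:7](C)=O`. As drawn, from left to right, this step is a 1,3-shift of an acyl group between the two nitrogens of an amidine.

What does the molecule on the left carry? Take the three atoms of the amidine core in turn. C8 stands in the middle. It bears a furan ring, a five-membered ring with one oxygen, joined through the ring carbon next to that oxygen. On one side of C8 you have N3, drawn with a double bond to C8 and bearing an ethyl group. On the other side you have N4, drawn with a single bond to C8 and bearing two further groups: a methyl group and an acetyl group. And the acetyl group? Its carbon is C7, which bears a methyl group and a doubly bonded oxygen, and its third bond goes to N4. Neither nitrogen bears a hydrogen. Count the atoms on each side of the arrow and you find the same set, so nothing enters and nothing leaves.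

Which bonds have to change? Read the two sides label by label. C7-N3 forms. C7-N4 breaks. N4-C8 rises to a double bond, and C8-N3 drops to a single bond. What stays as drawn? The furan ring stays on C8, the ethyl group on N3 and the methyl group on N4, and the carbon-oxygen double bond of the acetyl group is there on both sides.

What is new on the right, then? In `CC[N:3]([C:7](C)=O)/[C:8](=[N:4]/C)c1ccco1`, N3 bears the ethyl group, the acetyl group and C8, all through single bonds, and N4 bears its methyl group beside a double bond to C8.

Counted from the reactant at its lowest located minimum; in this class one molecule passes through the saddle point; all at B3LYP-D3(BJ)/def2-SVP, geometries and harmonic frequencies too, as an ideal gas at 298.15 K and 1 atm. Added here are the changes in zero-point energy and thermal enthalpy and the entropy term, which is minus the temperature times the change in entropy. In electronic energy 30.6 kcal/mol, in free energy 29.4 kcal/mol: this reaction's correction comes to -1.2 kcal/mol. In the 59 reactions counted for this class the median correction is -1.3 kcal/mol, four in five from -2.1 kcal/mol to -0.5 kcal/mol; here it lies inside that range. Taking 1.3 kcal/mol off the electronic barrier of each of these reactions gave the one in free energy to within 0.8 kcal/mol in at least four cases in five: the margin to keep. 30.6 kcal/mol less 1.3 kcal/mol leaves 29.3 kcal/mol; computed: 29.4 kcal/mol; the gap, 0.1 kcal/mol, lies inside the margin.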